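Start with the groups at the reacting atoms, read off the drawing: `CC(C)(C)C[C@@:3]1([Cl:7])[N:4]=[N:8]1>>CC(C)(C)C[C:3][Cl:7].[N:4]#[N:8]`. As drawn, from left to right, this step is a loss of dinitrogen from a diazirine to a carbene.

C3 is the ring carbon of `CC(C)(C)C[C:3]1([Cl:7])[N:4]=[N:8]1` and carries four bonds: one each to N4 and N8, one to Cl7, and one to a methylene carbon. That methylene group bears a tert-butyl group, a quaternary carbon with three methyl groups, so the chain on C3 is a neopentyl group, and it is drawn the same on both sides of the arrow. C3 has no hydrogen on it; the nearest hydrogens are the two of the methylene group next door. N4 and N8 bear no substituents at all: each is bonded to C3 and to the other nitrogen, with a double bond drawn between them. The drawn molecule has one ring, three-membered, made of C3, N4 and N8. No formal charge stands anywhere in the drawing, on either side.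

Two bonds break in this step: C3-N4 and C3-N8. No bond forms as drawn, and no hydrogen moves. Both breaking bonds start from the same carbon, so the two nitrogens leave as one unit, and one molecule gives two. N4 and N8 now make up a separate molecule, `N#N`, with a triple bond between them. In `CC(C)(C)C[C:3][Cl:7]`, C3 now bears two groups, Cl7 and the methylene carbon, and is a two-coordinate carbon.

Counted from the reactant at its lowest located minimum; in this class one molecule passes through the saddle point; all at B3LYP-D3(BJ)/def2-SVP in the gas phase, the geometries and harmonic frequencies too. Zero-point energy is what a molecule's vibrations keep at absolute zero; a barrier takes in its change from starting point to saddle point. 35.2 kcal/mol in electronic energy, 32.8 kcal/mol with zero-point energy: a correction of -2.4 kcal/mol. Four in five of 53 counted reactions of the class show a correction from -2.4 kcal/mol to -1.7 kcal/mol, median -2.0 kcal/mol. A margin of 0.4 kcal/mol around the electronic barrier less 2.0 kcal/mol took in at least four in five of these reactions: keep it for a further reaction. What the median correction gives here, 33.2 kcal/mol, misses the computed 32.8 kcal/mol by 0.4 kcal/mol: inside the margin.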